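`C/[N+:7]([CH2-:9])=[CH:5]\C#N.CC[C:1]#[CH:4]`

Which bonds have to be made, and which broken, among C5, C4, C9 and C1 in `C/[N+:7]([CH2-:9])=[CH:5]\C#N.CC[C:1]#[CH:4]>>CC[C:1]1=[CH:4][C@@H:5](C#N)[N:7](C)[CH2:9]1`?

The step drawn here, read from left to right, is a 1,3-dipolar cycloaddition of an azomethine ylide to an alkyne.

Two bonds form, C5-C4 and C9-C1, and no bond breaks outright. C4-C1, a triple bond as drawn in the alkyne, drops to a double bond, and C5-N7, a double bond as drawn in the ylide, drops to a single bond.

What does the ylide bring to these bonds? Its reacting part, as drawn, is a chain of three atoms: C9, N7 and C5. C9 is a methylene end with two hydrogens and the formal negative charge. N7 bears the formal positive charge, a methyl group, a single bond to C9 and a double bond to C5. C5 carries one hydrogen and the cyano group. The two formal charges leave the molecule neutral overall.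

What does the alkyne bring? It has a chain of four carbons. C4 is its terminal carbon and bears one hydrogen, and C1 bears an ethyl group.

Which end meets which? The labels pair C4, the terminal carbon, with C5, the carbon bearing the cyano group. They pair C1, the carbon bearing the ethyl group, with the methylene end C9.

What is new in the product? The two new bonds close a five-membered ring of C1, C4, C5, N7 and C9, with the double bond of the ring between C1 and C4. C5 is a stereocentre as drawn, and N7 is a neutral nitrogen. No formal charge remains in the molecule.

Gas phase, electronic energies, barriers from the complex of the two partners; the geometries come from B3LYP-D3(BJ)/def2-SVP. From the separated molecules this step's barrier at B3LYP-D3(BJ)/def2-SVP reads 1.2 kcal/mol; they first bind to a complex 5.6 kcal/mol below them, and from that complex the barriers here are counted. The depth of the complex is no sharp number here: in a double-zeta basis close partners borrow each other's basis functions, and that lowers both the complex and the transition state by a few kcal/mol against the separated molecules. From B3LYP-D3(BJ)/def2-SVP to ωB97M-V/def2-TZVP this step's barrier goes from 6.8 kcal/mol to 8.1 kcal/mol: by +1.3 kcal/mol. Eight of ten of the 137 steps of its class computed alike show a move between 0.0 kcal/mol and +1.7 kcal/mol, with a median of +1.1 kcal/mol: this step lies inside that span. What to allow for on a next step of this class computed alike: 1.1 kcal/mol around the barrier at B3LYP-D3(BJ)/def2-SVP with the class's median added, as in eight of ten or more of these steps. On this step itself 6.8 kcal/mol with the median added gives 7.9 kcal/mol, 0.2 kcal/mol from the 8.1 kcal/mol at ωB97M-V/def2-TZVP: within that allowance; with nothing added the two barriers lie 1.3 kcal/mol apart; this step is one of the 137 steps counted.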